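`C=[C:1](C)[CH2:5][CH:4](N)[CH:7]=O`

What does a methyl group on C1, in place of a hydrogen, do to a step in which C1 gives up one carbon neighbour and takes on another?

The two reactants are `C=[C:1](C)[CH2:5][CH:4](N)[CH:7]=O`, the methyl member, and `C=[CH:1][CH2:5][CH:4](N)[CH:7]=O`, the hydrogen member. In both, C1 is a vinylic carbon bonded to the methylene carbon C5; C5 is bonded to C4, which carries the amino group and the aldehyde carbon C7. The varied group sits directly on C1, an atom that takes part in two of the changing bonds.

What has to happen between reactant and products? For the methyl member the step is `C=[C:1](C)[CH2:5][CH:4](N)[CH:7]=O>>N[CH:4]=[CH2:5].C=[C:1](C)[CH:7]=O`. C5-C1 breaks and C4-C7 breaks, while C1-C7 forms. C4-C5 rises to a double bond. The aldehyde group and the alkenyl group thus become bonding partners, and the four reacting atoms C1, C5, C4 and C7 form a ring of four at the transition state. The products are the enamine `C=CN` and an unsaturated aldehyde, `C=C(C)C=O` or `C=CC=O`.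

How high is the barrier, and what does the methyl group do to it? A word on conventions comes before the number: energies are given in electronic energy at B3LYP-D3/TZVP in the gas phase, unless something else is named, and a barrier is counted from the reactant as the data set optimised it on its own. The energies are the RGD1 data set's own, at B3LYP-D3/TZVP; the set assigned each saddle point to its reaction with a trained classifier and reports no path followed from any of them at a DFT level; bond orders and charges are ours, at B3LYP-D3(BJ)/def2-SVP on the data set's geometries. For the pair, going from the hydrogen member to the methyl member raises the barrier in electronic energy at B3LYP-D3/TZVP in the gas phase (above the reactant as the data set optimised it on its own) by 1.1 kcal/mol, from 83.7 kcal/mol to 84.8 kcal/mol.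

How far has the new bond at C1 come at each saddle point? For what follows, charges are IAO charges and bond orders are Wiberg bond orders in the IAO basis, at B3LYP-D3(BJ)/def2-SVP on the data set's geometries. On the forming bond: C1-C7 has made 63% of its change in bond order at the transition state of the methyl member, and C7-C1 has made 68% of its change in bond order at the transition state of the hydrogen member.

How does the breaking bond that does not touch C1 stand against the forming one? In the methyl member, C1-C7 is further along than C4-C7 at the transition state of the methyl member. In the hydrogen member, at the transition state of the hydrogen member, C4-C7 is less advanced than C7-C1.

And how do the two breaking bonds compare with each other? The calculation finds that at the transition state of the methyl member, C4-C7 is less advanced than C5-C1. Likewise, at the transition state of the hydrogen member, C5-C1 is further along than C4-C7.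

Where between reactant and products does each saddle point lie? By the bond orders, the transition state is central in both members.

What charge sits on the carbon that carries the varied group? Here the computed values part: the charge on C1 at the transition state of the hydrogen member, -0.17 e, is more negative than that at the transition state of the methyl member, -0.02 e.

What of the other reacting atoms and the breaking bonds? Set side by side, the two members are about the same in the share of its change in bond order that C4-C7 has made, the share of its change in bond order that C5-C1 has made, the charge on C7, the charge on C4 and the charge on C5, all at the transition state.

What does the step come to in energy for each member? Between the two sides, the reaction energy in electronic energy at B3LYP-D3/TZVP in the gas phase (between the molecules of the two sides, each as the data set optimised it on its own) for the hydrogen member, 14.5 kcal/mol, is higher than that for the methyl member, 13.4 kcal/mol.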